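The forecaster could see the structures, the bonds that change, the level and the medium, and it could see no number of the calculation. The step as drawn is `CN(C)C(=O)[C:5]1=[C:1](C(F)(F)F)[CH2:7][O:9][C:3](=O)[CH2:2]1>>CN(C)C(=O)[C:5]([C:1](C(F)(F)F)=[CH2:7])=[CH2:2].O=[C:3]=[O:9]`. As drawn, from left to right, this step is a retro-hetero-Diels-Alder loss of carbon dioxide from a 3,6-dihydro-2-pyranone to a diene.

The ring of the reactant has six atoms: C5, C1, C7, O9, C3 and C2. C5 carries the dimethylamide group and C1 the trifluoromethyl group, and the two are joined by the ring double bond. C3 carries the carbonyl oxygen and is bonded to O9. Two bonds break, C2-C3 and C7-O9, and C3 leaves with O9 and its carbonyl oxygen as carbon dioxide. In the diene, C2-C5 and C1-C7 are double bonds and C5-C1 is single, and in the carbon dioxide O9-C3 has become a double bond.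

What can be said of the barrier from these structures alone? The forecaster reasoned that the trifluoromethyl group and the amide group would do little to lower the cost of breaking two sigma bonds. It argued that the diene would gain little extra stabilization. It concluded that both points should leave that cost standing in the barrier.

And the two breaking bonds at the transition state? The forecaster reasoned that the amide carbonyl would conjugate with the forming C2-C5 double bond and ease cleavage of C2-C3. It thought that the oxygen lone pairs would keep C7-O9 partly bonded. C2-C3 should therefore be stretched well beyond a normal single bond, and C7-O9 should be stretched less.

Where on the path should the saddle point stand? The forecaster expected the product side to lie only slightly below the reactant, and it concluded that the transition state should sit roughly midway.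

Now the climb itself. The level is ωB97M-V/def2-TZVP//B3LYP-D3(BJ)/def2-SVP in the gas phase and the energies are given in electronic energy, unless something else is named; a barrier is counted from the minimum at the reactant end of the path. The step comes with a reaction energy of -1.5 kcal/mol in electronic energy between the minima at the two ends of the path at ωB97M-V/def2-TZVP//B3LYP-D3(BJ)/def2-SVP in the gas phase. With the saddle point and the minima on both sides kept as optimised at B3LYP-D3(BJ)/def2-SVP, the barrier in electronic energy above the minimum at the reactant end of the path in the gas phase comes to 43.1 kcal/mol at B3LYP-D3(BJ)/def2-SVP, 50.2 kcal/mol at M06-2X/def2-TZVP, 48.6 kcal/mol at PBE0-D3(BJ)/def2-SVP, 48.7 kcal/mol at ωB97X-D/def2-TZVP and 48.9 kcal/mol at ωB97M-V/def2-TZVP. The blind forecast of 39.0 kcal/mol for the barrier in electronic energy above the minimum at the reactant end of the path at ωB97M-V/def2-TZVP//B3LYP-D3(BJ)/def2-SVP in the gas phase was 9.9 kcal/mol too low.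

What do the two bonds look like at the saddle point? For the carbon-carbon bond, the optimised structures have C2-C3 at 1.52 Å at the reactant end of the path and C2-C3 at 1.82 Å at the transition state. The forecast of 2.25 Å for C2-C3 was 0.43 Å too long. The bond to the ring oxygen comes with C7-O9 at 1.42 Å at the reactant end of the path and C7-O9 at 2.11 Å at the transition state. The forecast of 2.05 Å for C7-O9 was 0.06 Å too short, which counts as a hit. The guess that C7-O9 would be stretched less than C2-C3 did not hold.

How far have the bonds come at that point? By bond order is meant the Wiberg bond order in the IAO basis, by charge the IAO charge, at B3LYP-D3(BJ)/def2-SVP. Along the path the bonds change in one stage. The bond order of C2-C3 at the transition state, 0.55, is larger than that of C7-O9, 0.31. The remaining ring bonds carry a bond order of 1.33 for C2-C5 at the transition state, a bond order of 1.47 for C1-C7 and a bond order of 1.32 for C5-C1. In the departing fragment the calculation has a bond order of 1.52 for O9-C3. O9 carries -0.33 e on O9 at the reactant end of the path and -0.41 e on O9 at the transition state. C7 carries -0.05 e on C7 at the reactant end of the path and -0.09 e on C7 at the transition state. C2-C3 has made 43% of its change in bond order, and C7-O9 has made 67% of its change in bond order. C7-O9 is further along than C2-C3 at the transition state. On average the two breaking bonds stand at 55% of their change in bond order at the transition state. The blind forecast that the transition state would be central holds: the saddle point is central.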